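When one group on the carbonyl carbon of an aldehyde is exchanged, does only the bond at that carbon change at the transition state, or the other new bond too? Take the reaction of the 2-chlorophenyl member as drawn: `F/[CH:5]=[CH:6]/[CH:4]=[CH2:1].Clc1ccccc1[CH:2]=[O:7]>>F[C@@H:5]1[CH:6]=[CH:4][CH2:1][C@H:2](c2ccccc2Cl)[O:7]1`. The diene `[CH2:1]=[CH:4]/[CH:6]=[CH:5]/F` bears fluorine on C5 and ends in a methylene group at C1. The aldehyde `[O:7]=[CH:2]c1ccccc1Cl` has the 2-chlorophenyl group on C2, and the aldehyde `[O:7]=[CH:2]C(F)F` has the difluoromethyl group on C2. C1-C2 forms, C5-O7 forms, C2-O7, C1-C4 and C5-C6 drop to single bonds, C4-C6 rises to a double bond, and a ring of six atoms closes. The exchanged group stands on C2, an atom that gains a bond.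

Before any bond can be judged, what has to be known? How high is each barrier? To speak of barriers at all a convention is needed: energies are given in electronic energy at ωB97M-V/def2-TZVP//B3LYP-D3(BJ)/def2-SVP in the gas phase and a barrier is counted from the separated molecules, unless something else is named. In the calculation, from the 2-chlorophenyl member to the difluoromethyl member the barrier in electronic energy above the separated molecules at ωB97M-V/def2-TZVP//B3LYP-D3(BJ)/def2-SVP in the gas phase goes down by 3.7 kcal/mol, from 19.5 kcal/mol to 15.8 kcal/mol. Is that gap tied to one level of theory? The barrier in electronic energy above the separated molecules at B3LYP-D3(BJ)/def2-SVP in the gas phase for the 2-chlorophenyl member, 14.4 kcal/mol, is higher than that for the difluoromethyl member, 9.5 kcal/mol.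

Now each transition state, one bond at a time, beginning at the changed carbon: how long is C1-C2? In the optimised structures, C1-C2 at the transition state of the difluoromethyl member, 2.01 Å, is shorter than that bond at the transition state of the 2-chlorophenyl member, 2.09 Å. And C5-O7, which joins the aldehyde oxygen to the carbon bearing fluorine? C5-O7 at the transition state of the 2-chlorophenyl member, 1.96 Å, is shorter than that bond at the transition state of the difluoromethyl member, 2.15 Å.

How far have the bonds come by bond order? For this, bond orders are Wiberg bond orders in the IAO basis, at B3LYP-D3(BJ)/def2-SVP. On average the two forming bonds stand at 40% of their change in bond order at the transition state of the 2-chlorophenyl member, and on average the two forming bonds stand at 35% of their change in bond order at the transition state of the difluoromethyl member. How evenly do they change? The synchronicity at the transition state of the 2-chlorophenyl member, 0.90, is larger than that at the transition state of the difluoromethyl member, 0.69. Which bond is further along for the difluoromethyl member? At the transition state of the difluoromethyl member, C1-C2 is further along than C5-O7. Where does each transition state stand on the path? The transition state of the 2-chlorophenyl member is central, and the transition state of the difluoromethyl member is early.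

And where does each step end? The reaction energy in electronic energy between the separate, relaxed molecules of the two sides at ωB97M-V/def2-TZVP//B3LYP-D3(BJ)/def2-SVP in the gas phase for the 2-chlorophenyl member, -30.9 kcal/mol, is higher than that for the difluoromethyl member, -41.1 kcal/mol.

Does the C1-C2 distance at the transition state go along with the barrier here?

In this pair the lower barrier in electronic energy above the separated molecules at ωB97M-V/def2-TZVP//B3LYP-D3(BJ)/def2-SVP in the gas phase goes with the shorter C1-C2 distance at the transition state.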